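Every bond of this spiro urea survives the step, and the sulfonyl piperidine, the seven-membered ring and its cyclobutyl group stand alike on both sides.

`[N:7]1(CCN(C2CCC2)CC[CH2:2]1)[C:6]([N:3]1[CH2:4]CC2(CCN(S(=O)(C(C)C)=O)CC2)[CH2:5]1)=[O:1]`

The moving part is C6-N3, joining the carbonyl carbon to the nitrogen of the five-membered ring, and that ring bears the spiro centre one atom from N3, on the C5 side. What happens here is a turn about the bond from carbon to nitrogen of a urea. The same carbon also carries N7 of the seven-membered ring. OrbMol v2 (a neural network potential) yielded both energies and geometries.

The forecaster was given the drawing, the kind of step and a note on the starting form, and no number. It judged the spiro centre and the other remote groups mere spectators, so it looked for start and end to lie nearly level. It reasoned that two nitrogens sharing one carbonyl weaken each partial double bond, and that crowding around N7 strained the minimum, lowering the barrier further. At the saddle point it pictured N3 perpendicular and pyramidal, while N7 tightened its bond to C6 and recovered much of the lost resonance. The ring nitrogen struck it as a good donor, which argued for a slightly higher barrier than an open-chain analogue would have. For the axis it foresaw a stretch toward a nearly single bond.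

OrbMol v2 mimics ωB97M-V/def2-TZVPD. The calculation followed the turn across the saddle point. Barriers count from the starting minimum, in gas-phase electronic energy. The turn crosses a barrier of 6.0 kcal/mol. The barrier rests on one starting conformer. On the barrier the forecaster offered 11.0 kcal/mol, which is 5.0 kcal/mol too high. The end lies at 0.1 kcal/mol against the start, which counts as level.

The ring carbons on N3 trace the motion. C4 and C5 trade places: C4 is on the side of O1 before the turn, C5 after the turn. The torsion O1-C6-N3-C4 is about 0° before the turn, 63° at the saddle point and about 135° after the turn. At the saddle point the torsion O1-C6-N3-C5 comes to -61°; it is about -140° before the turn and about 0° after the turn. At the saddle point both groups on N3 lean toward O1, one on each face of the carbonyl plane.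

The axis comes next. C6-N3 is 1.38 Å before the turn, 1.43 Å at the saddle point and 1.39 Å after the turn. For the axis at the transition state the forecast came to 1.45 Å, 0.02 Å too long. At the transition state the total of the bond angles around N3 comes to about 335°; it is 349° before the turn and 345° after the turn. The partner bond on the carbonyl carbon completes the picture. C6-N7 goes from 1.38 Å through 1.35 Å at the transition state to 1.37 Å. Before the turn the twist about C6-N7 (zero when flat) is about 10°, at the saddle point about 5°, after the turn about 10°. C6-O1 reads 1.22 Å at the transition state, against 1.22 Å before the turn and 1.23 Å after the turn. Just one of the two ways over the top was computed.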